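The forecaster had the drawing, the list of bonds that change, the level, the medium and the question, and held no number from the calculation: no energy, no length, no charge. The step on that drawing is this: `C/[N:2]=[CH:3]/[O:8][C:4](=O)C1CCC1>>C[N:2]([CH:3]=[O:8])[C:4](=O)C1CCC1`. The step drawn here, read from left to right, is a Mumm rearrangement.

On the left, N2 carries a methyl group and a double bond to C3. C3 holds one hydrogen and is joined to O8, and O8 carries the acyl group through C4. The ring beyond that carbonyl is a cyclobutane. On the right, C4 sits on N2, and O8 is the carbonyl oxygen of a formyl group at C3. So N2-C4 forms and O8-C4 breaks in the same step. C3-N2 drops to a single bond and C3-O8 rises to a double bond. Count the neighbours and the move is plain. N2 has two on the left, the methyl carbon and C3, and three on the right. O8 has two on the left, C3 and C4, and one on the right. C4 keeps its own carbonyl oxygen and its ring throughout, and swaps one neighbour for another. To a chemist, this is an acyl group walking from oxygen to nitrogen across C3.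

The forecaster pictured the lone pair of N2 adding to C4 as O8-C4 stretched. The forecaster reasoned that N2, C3, O8 and C4 would have to share one tight cycle at the transition state. The forecaster thought the angles at C3 and C4 would have to close up well below their comfortable values. It reasoned that this squeeze would give the barrier its height. The forecaster judged that two carbonyl groups on N2 would make the product much more stable, but that this gain should leave the barrier standing. The methyl group on N2 should help the nitrogen slightly as a nucleophile. The forecaster thought the ring would act as an ordinary alkyl group that should neither help nor block the attack on the acyl carbon. The forecaster pictured C4 as roughly tetrahedral and partly bound to both N2 and O8. It reasoned that the tight cycle would force N2-C4 and O8-C4 to similar partial lengths. It concluded that the transition state would be central.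

That leaves three things to check against the calculation: the height of the climb, the two lengths at the top and the shape of the top itself.

For every energy from here on, barriers are counted from the minimum at the reactant end of the path; unless something else is named they are given in electronic energy, in the gas phase, at ωB97M-V/def2-TZVP//B3LYP-D3(BJ)/def2-SVP. A chemist looks at the two ends of a path ahead of anything else. Here the calculation has a reaction energy in electronic energy between the minima at the two ends of the path at ωB97M-V/def2-TZVP//B3LYP-D3(BJ)/def2-SVP in the gas phase that comes to -19.0 kcal/mol.

The solvent is a practical question for anyone planning this step. Two solvents are on hand in the calculation. Going from the gas phase to the SMD (solvation model based on density) continuum model of acetonitrile at B3LYP-D3(BJ)/def2-SVP, in electronic energy, lowers the barrier, counted from the reactant at its lowest located minimum, by 1.1 kcal/mol. Going from the gas phase to the SMD (solvation model based on density) continuum model of toluene at B3LYP-D3(BJ)/def2-SVP, in electronic energy, moves the barrier, counted from the reactant at its lowest located minimum, by 1.0 kcal/mol, which counts as about the same.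

Now the height of the climb itself, taken with five methods. The barrier in electronic energy above the minimum at the reactant end of the path in the gas phase, always with the saddle point and the minima on both sides as optimised at B3LYP-D3(BJ)/def2-SVP, comes to 19.1 kcal/mol at B3LYP-D3(BJ)/def2-SVP, 18.9 kcal/mol at B3LYP-D3(BJ)/6-31G(d), 18.2 kcal/mol at B3LYP-D3(BJ)/def2-TZVP, 24.0 kcal/mol at M06-2X/6-31G(d) and 20.6 kcal/mol at ωB97M-V/def2-TZVP. The blind forecast of 31.0 kcal/mol for the barrier in electronic energy above the minimum at the reactant end of the path at ωB97M-V/def2-TZVP//B3LYP-D3(BJ)/def2-SVP in the gas phase lies 10.4 kcal/mol over the calculated value.

With the height settled, the two bonds at the top come next. For the new bond the calculation has N2-C4 measuring 1.42 Å at the product end of the path and N2-C4 measuring 1.93 Å at the transition state. The forecast of 1.78 Å for N2-C4 is 0.15 Å shorter than the calculated value and counts as a hit. The bond being broken starts from O8-C4 measuring 1.40 Å at the reactant end of the path and reaches O8-C4 measuring 1.81 Å at the transition state. The forecast of 1.82 Å for O8-C4 is 0.01 Å longer than the calculated value and counts as a hit.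

Two new quantities enter here: charges are IAO charges and bond orders are Wiberg bond orders in the IAO basis, at B3LYP-D3(BJ)/def2-SVP. The two bonds in play stand at an N2-C4 bond order of 0.41 at the transition state and an O8-C4 bond order of 0.44. The links on either side of C3 show a C3-O8 bond order of 1.34 and a C3-N2 bond order of 1.59.

Charges tell a chemist where the electrons have gone on the way up. On the oxygen side the calculation pairs O8 with a charge of -0.32 e at the reactant end of the path with O8 with a charge of -0.43 e at the transition state. The nitrogen side shows N2 with a charge of -0.31 e at the reactant end of the path beside N2 with a charge of -0.28 e at the transition state. At the acyl carbon stand C4 with a charge of 0.52 e at the reactant end of the path and C4 with a charge of 0.49 e at the transition state.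

The remaining question is the shape of the top: how far has each bond come on its way from one end of the path to the other? N2-C4 has made 38% of its change in bond order, and O8-C4 has made 54% of its change in bond order. On average the two forming and breaking bonds stand at 46% of their change in bond order. The blind forecast that the transition state would be central holds: this is a central transition state.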